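I read the drawing before anything else: `c1c(C(C)(C)C)ccc(c1)Cn1c(cc2c1cc(cc2)Cl)[C:4]([O-:1])=O.[CH3:5][Cl:6]>>c1cc(C(C)(C)C)ccc1Cn1c2cc(Cl)ccc2cc1[C:4](=O)[O:1][CH3:5].[Cl-:6]` O1 carries the negative charge and is bonded to C4, which bears a second oxygen. C4 sits on a five-membered ring, on the carbon next to the ring nitrogen. That nitrogen also bears a methylene linked to a benzene ring with a tert-butyl group. C5 carries three hydrogens and Cl6. I commit to the drawn changes: O1-C5 forms and C5-Cl6 breaks. In the product O1 is bonded to C5, and Cl6 stands alone as chloride. What happens here is an SN2 attack on an alkyl halide by a carboxylate.

How high is the barrier of this step? In which kind of energy do I quote it? From what do I count it? I leave these open for now.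

I fix my terms here: counting starts at the separated molecules, with gas-phase electronic energy, if nothing else is said. A neural network potential named OrbMol v2 gave both geometries and energies. The saddle point carries a barrier that comes to 8.8 kcal/mol in electronic energy above the separated molecules. The path started from a single initial conformer.

Now I change the kind of energy and take free energy, with low modes after Grimme. In that treatment each vibration's entropy lies between that of a harmonic oscillator and that of a free rotor, the softer the vibration the closer to the rotor, while zero-point energy and enthalpy stay harmonic. Free energy (Grimme's treatment of low modes, 1 atm and 298 K) instead of electronic energy raises the barrier measured from the isolated molecules by 11.4 kcal/mol. The step then has a barrier that comes to 20.2 kcal/mol in free energy above the separated molecules.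

I turn to the count itself. The two partners can stand as separated molecules or as the pair they form. Counting from the two partners' complex instead of the isolated molecules puts 10.1 kcal/mol on the electronic barrier. The same saddle point now carries a barrier that comes to 18.9 kcal/mol in electronic energy above the complex of the two partners. Its companion in the other kind of energy is a barrier that comes to 19.9 kcal/mol in free energy above the two partners' complex. The potential approximates ωB97M-V/def2-TZVPD.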